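Four bonds change in `COC[C:8]1=[CH:9][C:6](=O)[C@H:4]1[Si](C)(C)C>>COC/[C:8]([CH:9]=[C:6]=O)=[CH:4]/[Si](C)(C)C`: C6-C4, C6-C9, C8-C4 and C9-C8. Read from the drawn structures, no bond forms between atoms that were unconnected, and one bond breaks: C6-C4, the ring bond joining the carbonyl carbon to the carbon that carries the trimethylsilyl group. The other three remain as connections and change their order. C6-C9 rises to a double bond. C8-C4 rises to a double bond. C9-C8 drops to a single bond.

The four-membered ring of the reactant runs C4, C6, C9, C8 and back to C4. C6 is a ketone carbon with its oxygen outside the ring, C9 carries one hydrogen, C8 carries the methoxymethyl group, and C4 carries one hydrogen and the trimethylsilyl group. C4 is also the one stereocentre of the reactant. With the ring bond broken, the four carbons form an open chain with C4 at one end and C6 at the other: C4, C8, C9, C6, then oxygen. C6 now stands between two double bonds, one to C9 and one to oxygen: the end of the chain is a ketene. The stereocentre at C4 is gone, and the drawn product has a defined double bond in its place: across the double bond between C8 and C4, the trimethylsilyl group stands opposite the methoxymethyl group and on the side of C9. The methoxymethyl ether takes no part in the bond changes as drawn. The whole change is a ring opening of one molecule, with no second reactant involved. The question now is how high the saddle point between these two structures stands.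

No structure was relaxed in a solvent: each number there rests on single points at the gas-phase geometries and is set against the gas phase; energies are electronic, at B3LYP-D3(BJ)/def2-SVP, the barrier counted from the minimum at the reactant end of the path; 0.5 kcal/mol or less counts as about the same. For this ring opening the calculation finds a barrier of 21.7 kcal/mol in the gas phase. Acetonitrile raises the barrier by 1.0 kcal/mol in the conductor-like model and raises it by 1.2 kcal/mol in SMD. Toluene raises the barrier by 0.5 kcal/mol in the conductor-like model and raises it by 0.9 kcal/mol in SMD: the first counts as about the same as in the gas phase. Between the two solvents in the conductor-like model the barrier differs by 0.5 kcal/mol, which counts as about the same. By charge is meant the IAO charge. The labelled atoms are, as drawn, C4, C6, C8 and C9, the four carbons of the reactant's ring: at them C6-C4 breaks, C6-C9 and C8-C4 rise to double bonds, and C9-C8 drops to a single bond. The labelled atoms bear 0.20 e more charge, whatever its sign, at the transition state than at the reactant end of the path. Take 100 steps computed alike whose labelled atoms bear over 0.10 e more charge, signs aside, at the transition state: acetonitrile in the conductor-like model lowers the barrier in 64 of them, leaves it about the same in 20 and raises it in 16; this step is among the 16 with the higher barrier; in SMD acetonitrile raises this step's barrier.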